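Question: which bonds have to be made and broken in `C/[N+:7]([CH2-:8])=[CH:2]/C#N.NC(=O)[CH:4]=[CH2:5]>>C[N:7]1[CH2:8][CH2:5][C@H:4](C(N)=O)[C@H:2]1C#N`, and what does the calculation give for this step?

As drawn, from left to right, this step is a 1,3-dipolar cycloaddition of an azomethine ylide to an alkene.

C2-C4 and C8-C5 are the two bonds to be made, and the drawing shows no bond broken outright. C4-C5 drops to a single bond, and the carbon-nitrogen double bond at N7 becomes a single bond in the ring. The azomethine ylide is `[CH2-:8]/[N+:7](C)=[CH:2]\C#N`: N7 carries the formal positive charge and a methyl group, and it is joined to C8 and C2. C8 is a methylene carbon with the formal negative charge, and C2 carries one hydrogen and the cyano group. The alkene is `[CH2:5]=[CH:4]C(N)=O`, acrylamide: C4 carries one hydrogen and the carbamoyl group, and C5 is the terminal methylene carbon. The product is `C[N:7]1[CH2:8][CH2:5][C@H:4](C(N)=O)[C@H:2]1C#N`, a neutral pyrrolidine whose five-membered ring runs N7, C8, C5, C4, C2. C2 and C4 are neighbours in that ring, each drawn with a defined configuration, and C8 and C5 are neighbouring ring methylene carbons.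

Reaction energies are differences between the separate, relaxed molecules of the two sides; the energies are electronic, in the gas phase; one set of geometries, optimised at B3LYP-D3(BJ)/def2-SVP, serves both levels. For this step the calculation gives a reaction energy of -50.9 kcal/mol at B3LYP/def2-SVP and of -59.4 kcal/mol at B3LYP-D3(BJ)/def2-SVP; the shift is -8.5 kcal/mol. Within the class, over 449 counted steps, the median shift is -8.0 kcal/mol, with eight of ten between -9.3 kcal/mol and -6.5 kcal/mol; this step is among those counted and lies inside that span. With a further step of this class in hand, take 8.0 kcal/mol off its reaction energy at B3LYP/def2-SVP to estimate the one at B3LYP-D3(BJ)/def2-SVP, with a margin of 1.5 kcal/mol, that span's farthest reach from its median; that margin is on the change of level alone. On this step: -50.9 kcal/mol less 8.0 kcal/mol gives -58.9 kcal/mol; the calculation at B3LYP-D3(BJ)/def2-SVP has -59.4 kcal/mol; the difference, 0.5 kcal/mol, is inside the margin.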